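Notes for later. Bonds to make and break in `Fc1ccccc1-[c:1]1cc[c:7]([O:10][CH2:3][CH:9]=[CH2:4])[cH:2][cH:5]1>>Fc1ccccc1[C:1]1=[CH:5][C@H:2]([CH2:4][CH:9]=[CH2:3])[C:7](=[O:10])C=C1`: C2-C4 forms and O10-C3 breaks. As drawn, from left to right, this step is a Claisen-type [3,3]-sigmatropic rearrangement of an allyl vinyl or allyl aryl ether, sulfide or amine.

Reading the labels: O10 sits on C7 of the ring that carries the fluorophenyl group. C3 is the methylene end of the allyl group bound to O10, C9 is its middle carbon and C4 is its other end. C2 is a ring carbon next to C7 and bears a hydrogen. Going by the drawn product, C7-O10 rises to a double bond, C3-C9 rises to a double bond, C9-C4 drops to a single bond and C2-C7 drops to a single bond. In the ring, C2-C5 drops to a single bond and C5-C1 rises to a double bond, so that ring ends as a ring ketone, with C2 holding a hydrogen and the allyl chain, now joined through C4. Six of the eight labelled atoms form a ring at the saddle point, in the boat shape, and a bond that changes lies outside it.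

How high is that saddle point over the reactant? How much does the figure move with the kind of energy, and how much with the level?

Energies are given in electronic energy at ωB97M-V/def2-TZVP//B3LYP-D3(BJ)/def2-SVP in the gas phase, unless something else is named, and a barrier is counted from the reactant at its lowest located minimum. As the reference, the calculation places the step at a barrier of 44.8 kcal/mol in electronic energy above the reactant at its lowest located minimum at ωB97M-V/def2-TZVP//B3LYP-D3(BJ)/def2-SVP in the gas phase.

Now the kinds of energy, starting from that bare electronic value. With zero-point energy included, the step has a barrier of 42.9 kcal/mol in electronic energy with zero-point energy above the reactant at its lowest located minimum at ωB97M-V/def2-TZVP//B3LYP-D3(BJ)/def2-SVP in the gas phase. The enthalpy of activation is the heat taken up in going from the reactant to the saddle point at constant pressure. Enthalpy gives a barrier of 42.7 kcal/mol in enthalpy above the reactant at its lowest located minimum at ωB97M-V/def2-TZVP//B3LYP-D3(BJ)/def2-SVP in the gas phase. Free energy with every mode harmonic brings a barrier of 43.6 kcal/mol in free energy (harmonic, 1 atm) above the reactant at its lowest located minimum at ωB97M-V/def2-TZVP//B3LYP-D3(BJ)/def2-SVP in the gas phase. Treating the low modes after Grimme gives a barrier of 43.3 kcal/mol in free energy (low modes after Grimme, 1 atm) above the reactant at its lowest located minimum at ωB97M-V/def2-TZVP//B3LYP-D3(BJ)/def2-SVP in the gas phase. With the other standard state, the harmonic treatment has a barrier of 43.6 kcal/mol in free energy (harmonic, 1 M) above the reactant at its lowest located minimum at ωB97M-V/def2-TZVP//B3LYP-D3(BJ)/def2-SVP in the gas phase. The Grimme treatment has a barrier of 43.3 kcal/mol in free energy (low modes after Grimme, 1 M) above the reactant at its lowest located minimum at ωB97M-V/def2-TZVP//B3LYP-D3(BJ)/def2-SVP in the gas phase.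

The same walk can be done on the level that made the geometries. There, going from electronic energy to electronic energy with zero-point energy at B3LYP-D3(BJ)/def2-SVP in the gas phase lowers the barrier, counted from the reactant at its lowest located minimum, by 1.9 kcal/mol. Likewise, going from electronic energy to enthalpy at B3LYP-D3(BJ)/def2-SVP in the gas phase lowers the barrier, counted from the reactant at its lowest located minimum, by 2.1 kcal/mol. And going from electronic energy to free energy (low modes after Grimme, 1 M) at B3LYP-D3(BJ)/def2-SVP in the gas phase lowers the barrier, counted from the reactant at its lowest located minimum, by 1.5 kcal/mol.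

Next, the geometries stay and the level changes. For the comparison, keeping the structures of the saddle point and of the minima on both sides as B3LYP-D3(BJ)/def2-SVP gave them, the barrier in electronic energy above the reactant at its lowest located minimum in the gas phase is 37.5 kcal/mol at B3LYP-D3(BJ)/def2-SVP, 47.0 kcal/mol at M06-2X/6-31G(d), 39.7 kcal/mol at PBE0-D3(BJ)/def2-TZVP, 42.6 kcal/mol at ωB97X-D/6-311+G(d,p) and 44.8 kcal/mol at ωB97M-V/def2-TZVP. Each shift starts from the level of the geometries. One by one, in electronic energy in the gas phase, the change from B3LYP-D3(BJ)/def2-SVP to PBE0-D3(BJ)/def2-TZVP//B3LYP-D3(BJ)/def2-SVP raises the barrier, counted from the reactant at its lowest located minimum, by 2.2 kcal/mol. Next, in electronic energy in the gas phase, the change from B3LYP-D3(BJ)/def2-SVP to ωB97X-D/6-311+G(d,p)//B3LYP-D3(BJ)/def2-SVP raises the barrier, counted from the reactant at its lowest located minimum, by 5.1 kcal/mol. And in electronic energy in the gas phase, the change from B3LYP-D3(BJ)/def2-SVP to M06-2X/6-31G(d)//B3LYP-D3(BJ)/def2-SVP raises the barrier, counted from the reactant at its lowest located minimum, by 9.5 kcal/mol.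

Where does the step lead? The step ends with a reaction energy of 10.7 kcal/mol in electronic energy between the minima at the two ends of the path at ωB97M-V/def2-TZVP//B3LYP-D3(BJ)/def2-SVP in the gas phase. The geometry's own level has a reaction energy of 12.4 kcal/mol in electronic energy between the minima at the two ends of the path at B3LYP-D3(BJ)/def2-SVP in the gas phase.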